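I start with the drawn structures: `[C:2](=O)(N1CCCCCC1=O)/[CH:3]=[CH:8]/c1ccccc1.O(C)C(C[S-:6])=O>>c1([C@@H:8]([S:6]CC(OC)=O)/[CH:3]=[C:2](/N2C(=O)CCCCC2)[O-])ccccc1`. The substrate is `[CH:3](=[CH:8]\c1ccccc1)/[C:2](=O)N1C(CCCCC1)=O`. The thioglycolate thiolate is `[S-:6]CC(OC)=O`. I read the left side. C3 and C8 share a double bond. C8 carries the phenyl ring. C2 carries a carbonyl oxygen and the ring nitrogen. That ring has seven members, and it holds a second carbonyl group. S6 bears the negative charge. I read the right side. S6 is bonded to C8, and the negative charge sits on the oxygen at C2. So C8-S6 forms. C3-C8 falls to a single bond. C2-C3 becomes double, and the bond from C2 to its oxygen falls to a single bond. As drawn, the step is a conjugate addition of a thiolate to an unsaturated carbonyl compound.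

Now the forecast. The forecaster had the drawings, the bonds that change, the method and the questions, and no number. The forecaster reasoned that the two carbonyl groups on the nitrogen would make the acyl group more electron-withdrawing. It expected the phenyl group to raise the barrier, since its conjugation would be lost on addition. The forecaster thought the ester group would make the thiolate slightly less nucleophilic. It reasoned that the partners would be well bound to each other in the gas phase, so the barrier should be paid from that well. The forecaster judged that a sulfur anion would still add easily to such an acceptor. It reasoned that a stabilized thiolate would become a stabilized enolate. The forecaster assumed that the forming carbon-sulfur bond would be stretched beyond a normal single bond at the saddle point.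

Now I need the calculation. Structures and energies were obtained with the neural network potential OrbMol v2. The potential was fitted to ωB97M-V/def2-TZVPD. A small network trained on like steps at the potential's target DFT level corrected geometries and energies alike. I fix the terms for the energies: gas-phase electronic energy is meant, counted from the two partners' complex.

I commit to the height. The calculation finds a 4.7 kcal/mol barrier. The blind forecast of 9.0 kcal/mol for the barrier ended up 4.3 kcal/mol too high. For the overall step I write down an energy change of -1.3 kcal/mol, from start to end of the path. Just one starting arrangement and conformer of the partners was followed.

Next come the bonds, and I need a scale: GFN2-xTB supplied charges and Wiberg bond orders. I read them in one picture: a bond order of 0.34 for C8-S6 in the transition structure, a bond order of 1.47 for C3-C8 and a bond order of 1.22 for C2-C3. I check the two partners in that same picture. The substrate has taken up electron density at the transition state, and the thioglycolate thiolate has given up electron density at the transition state.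

For the new bond I set two pictures side by side: C8-S6 measuring 1.89 Å in the path's last minimum, and C8-S6 measuring 2.46 Å in the transition state. The forecast of 2.40 Å for C8-S6 was 0.06 Å too short. The saddle point lies below the separated partners.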